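How high is the barrier when the fluorophenyl ring crosses from boron to palladium in our coupling step? Start with the drawing.

`[Pd+:2]([c:3]1cc([nH]n1)C(=O)N(CC1CCC1)Cc1c2nc[nH]c2ccc1)(<-[OH:4][B-:5]1([c:1]2ccc(cc2)F)OCCO1)<-[P:6](C)(C)C>>[Pd:2]([c:3]1cc([nH]n1)C(N(CC1CCC1)Cc1cccc2[nH]cnc21)=O)(<-[OH:4][B:5]1OCCO1)([c:1]1ccc(F)cc1)<-[P:6](C)(C)C`

What happens here is a transmetalation from a bound boronate. The numbers below belong to this whole molecule, amide arm included. Energies and coordinates were taken from OrbMol v2, which is a neural network potential.

On the left of the arrows, Pd2 holds a pyrazole ring through C3. That ring keeps a hydrogen on the nitrogen beside the carbon that carries the amide, and the amide nitrogen bears a cyclobutylmethyl group and a benzimidazolylmethyl group. The phosphine is trimethylphosphine, bound through P6. The last partner on Pd2 is O4, a hydroxyl oxygen that gives its electrons to the metal and also sits on B5. Boron carries the fluorophenyl ring through C1, along with the oxygens of an ethylene glycol ring. The drawing puts a positive charge on palladium and a negative charge on boron, and both charges are gone on the right. The fluorophenyl ring is the group that moves, while B5 keeps O4 and its glycol ring. Pd2-C1 forms and C1-B5 breaks.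

The drawing leaves some things open. Does the moving carbon start out apart from the metal? C1 already touches Pd2 at the start, though the drawing shows no bond between the two. Where do the groups stand round palladium as the ring crosses? At the saddle point C1 stands opposite P6, and O4 opposite C3. The angle P6-Pd2-C1 is 176° in the transition structure and 174° after the step. Before the step the angle C1-Pd2-O4 is 67°, at the saddle point 82°, after the step 90°.

How far has the ring travelled at the saddle point? Pd2-C1 moves from 2.40 Å before the step to 2.15 Å in the transition state and to 2.05 Å after the step. C1-B5 runs from 1.64 Å before the step to 2.06 Å in the transition structure. What happens to the oxygen bridge meanwhile? Pd2-O4 moves from 2.14 Å before the step to 2.17 Å in the transition structure. At the saddle point B5-O4 reads 1.45 Å; it is 1.54 Å before the step and 1.39 Å after the step. What becomes of the shape at boron once the ring has left? The sum of the three oxygen-boron-oxygen angles at B5 moves from 325° through 343° in the transition structure to 360°.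

The potential was built to copy ωB97M-V with def2-TZVPD. Now the energies, from the same run. Barriers count from the first minimum, in gas-phase electronic energy. The step takes a climb of 15.7 kcal/mol to the saddle point. The barrier belongs to a single starting conformer. The step ends 6.4 kcal/mol above its start, and the far side then faces a return barrier of 9.3 kcal/mol. No further arrangement of the groups round palladium was computed.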